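Start with what sits on the reacting atoms in `C[BH-:8](C)[O+:6]=[C:4](C)c1ccc(Cl)cc1>>C[B:8](C)[O:6][C@H:4](C)c1ccc(Cl)cc1`. B8 bears two methyl groups, H8 and a bond to O6. C4 bears a methyl group, a benzene ring with a chlorine para to C4, and a double bond to O6. As drawn, from left to right, this step is a hydride shift from boron to carbon in the Lewis adduct of a borane and a carbonyl compound.

Formal charges on the left: minus on B8, plus on O6, and the molecule as a whole is neutral. Bond count on the left, with a double bond counted as two: four at B8, three at O6, four at C4. The reacting heavy atoms form the chain B8-O6-C4, and H8 sits on its boron end. Both sides of the arrow hold the same atoms, so reactant and product are isomers. Three methyl groups, the benzene ring and its chlorine are drawn identically on both sides, and the change is confined to B8, O6, C4 and H8.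

Now the bonds. B8-H8 breaks and H8-C4 forms, so H8 changes partner from boron to carbon. C4-O6 drops to a single bond. B8-O6 is drawn as a single bond on both sides of the arrow.

New in the product: C4 carries four different substituents, namely the former H8, O6, its methyl group and the benzene ring, and the drawing gives this stereocentre a defined configuration. B8 now has three bonds, to its two methyl groups and O6. O6 links B8 and C4 through two single bonds, and every atom is drawn with zero formal charge.

B3LYP-D3(BJ)/def2-SVP, gas phase, for energies, geometries and harmonic frequencies alike; in this class one molecule passes through the saddle point, and both barriers count from the reactant at its lowest located minimum. Added here is the change in zero-point energy, the energy that a molecule's vibrations keep even at absolute zero. 13.0 kcal/mol in electronic energy, 12.3 kcal/mol with zero-point energy: a correction of -0.7 kcal/mol. Over 177 counted reactions of the class: a median of -0.9 kcal/mol, -1.2 kcal/mol to -0.7 kcal/mol for four in five. For a further reaction of the class: its electronic barrier less 0.9 kcal/mol, margin 0.3 kcal/mol: enough in at least four of five counted reactions. Here: 13.0 kcal/mol less 0.9 kcal/mol leaves 12.1 kcal/mol, against 12.3 kcal/mol computed: 0.2 kcal/mol apart, inside the margin.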